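Which bonds have to be made and broken in `[CH2:6]=[CH2:4].C[CH:5](O)[CH:8](N)O>>[CH3:6][CH3:4].C/[C:5](O)=[C:8](\N)O`? Two bonds form, C4-H5 and C6-H8, and two break, C5-H5 and C8-H8.

Its class: steps of two public data sets, computed anew, in which bonds between the same elements form, break and change their order in the same pattern.

What are the two molecules on the left? `[CH2:6]=[CH2:4]` is ethene, with a double bond between C4 and C6. `C[CH:5](O)[CH:8](N)O` is a saturated carbon chain in which C5 and C8 are the neighbouring pair that react.

What sits at the reacting atoms? C4 and C6 each carry two hydrogens and have no other substituent. C5 bears H5, a hydroxyl group and the methyl group. C8 bears H8, a hydroxyl group and an amino group. C5 and C8 each have four different groups around them, and the drawing assigns neither a configuration.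

Where does each hydrogen go? H8 passes from C8 to C6, and H5 passes from C5 to C4. Each carbon of ethene receives one hydrogen, and each of the two neighbouring carbons gives one up. No bond forms between the carbons of the two molecules, and no bond to oxygen or nitrogen changes.

What ring do the moving atoms trace? At the saddle point the reacting atoms form a ring of six atoms: C4, H5, C5, C8, H8 and C6.

What is new on the right? C4-C6 drops to a single bond, and `CC` is ethane. C8-C5 rises to a double bond in `C/[C:5](O)=[C:8](\N)O`, with C5 now bearing its methyl and hydroxyl groups and C8 its amino and hydroxyl groups. As drawn, the methyl and amino groups stand on the same side of that double bond.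

Electronic energies in the gas phase, barriers from the separated molecules; both levels on geometries from B3LYP-D3(BJ)/def2-SVP. From M06-2X/def2-TZVP to ωB97M-V/def2-TZVP this step's barrier goes from 53.1 kcal/mol to 52.9 kcal/mol: by -0.2 kcal/mol. Over 71 steps of the class, computed alike, that change has a median of +0.4 kcal/mol; its middle eight tenths run from -0.2 kcal/mol to +1.1 kcal/mol: this step lies at the lower edge of that span. The class's median move, +0.4 kcal/mol, is small: what counts on a next step of this class computed alike is the allowance: the barrier at M06-2X/def2-TZVP with the median added came within 0.7 kcal/mol of the barrier at ωB97M-V/def2-TZVP in eight of ten or more of these steps. For this step too the sum came within the allowance: 53.5 kcal/mol, 0.6 kcal/mol from its barrier at ωB97M-V/def2-TZVP; with nothing added the two barriers lie 0.2 kcal/mol apart; this step is itself among the 71 steps counted.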